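What path does the step `O=[C:8](O)[CH3:3].OO[CH:7]=[CH2:1]>>O=[C:8](O)[CH:7](OO)[CH2:1][CH3:3]` take, in which sequence do its bonds change, and how high is its barrier?

In `[CH3:3][C:8](=O)O`, C8 carries a carbonyl oxygen, a hydroxyl group and the methyl carbon C3. In `[CH2:1]=[CH:7]OO`, C7 carries the hydroperoxy group and is double-bonded to the methylene end C1. C3-C1 and C8-C7 form, C3-C8 breaks, and C7-C1 drops to a single bond. At the transition state, the reacting atoms C3, C8, C7 and C1 form a ring of four atoms.

From the structures alone the forecaster reasoned that a double bond would have no low-energy orbital pathway for inserting into a carbon-carbon single bond. It argued that the migrating methyl would have to pass through a position bonded to two carbons at once. It reasoned too that a carbon-carbon single bond would be a poor donor and that neither partner would be activated. Each of these points should add to the barrier. The forecaster assumed that the lone pair of the hydroperoxy oxygen on C7 would make C1 the electron-rich end. C1 should reach toward C3 while C3-C8 should lengthen. C8-C7 should then form in a later phase behind the barrier. The forecaster expected C3-C1 to change earlier than C8-C7, on a path in two stages through one transition state. It judged that the strong breaking bond and the long travel of the methyl would place the transition state late.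

In what follows, energies are given in electronic energy at B3LYP-D3(BJ)/def2-SVP in the gas phase, unless something else is named, and a barrier is counted from the complex of the two partners, and the bond orders are of Wiberg's kind, in the IAO basis. The atoms to watch on the climb are C8 and C7. 27% into the stretch of the path in which the bonds change, the electronic energy at B3LYP-D3(BJ)/def2-SVP in the gas phase stands at 67.0 kcal/mol above the complex of the two partners; C3-C1 is 2.34 Å long (bond order 0.02), C8-C7 is 1.89 Å long (0.33), C3-C8 is 1.57 Å long (0.94).

In what sequence do C8-C7 and C3-C1 change? The blind forecast that C3-C1 would change before C8-C7 along the path does not hold: along the path C8-C7 changes before C3-C1. C8-C7 is half changed at 38% of the stretch of the path in which the bonds change, and C3-C1 is half changed at 63% of that stretch. The bond that breaks is C3-C8. Along the path C3-C8 lags behind C8-C7, and C3-C8 is half changed at 59% of the stretch of the path in which the bonds change. As for the shape of the path, the blind forecast that the path would run in two stages does not hold: the path runs in one stage.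

Where does the transition state lie? The transition state lies at 53% of the stretch of the path in which the bonds change. At the transition state, C8-C7 is further along than C3-C1, and at the transition state, C3-C8 is less advanced than C8-C7. The blind forecast that the transition state would be late does not hold: the three forming and breaking bonds have made 47% of their change in bond order at the transition state, on average: by that measure (under 40% early, over 60% late) it is central; where it lies on the way, in per cent of the stretch, is another measure.

For the height of this saddle point, the calculation gives a barrier of 95.0 kcal/mol in electronic energy above the complex of the two partners at ωB97M-V/def2-TZVP//B3LYP-D3(BJ)/def2-SVP in the gas phase. The path's own profile has a barrier of 96.2 kcal/mol in electronic energy above the complex of the two partners at B3LYP-D3(BJ)/def2-SVP in the gas phase. The blind forecast of 75.0 kcal/mol for the barrier in electronic energy above the complex of the two partners at B3LYP-D3(BJ)/def2-SVP in the gas phase was 21.2 kcal/mol too low.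

The next atoms to watch are C3 and C1. 98% into the stretch of the path in which the bonds change, the electronic energy at B3LYP-D3(BJ)/def2-SVP in the gas phase stands at 39.6 kcal/mol above the complex of the two partners; C3-C1 is 1.89 Å long (bond order 0.92), C8-C7 is 1.50 Å long (0.93), C3-C8 is 2.26 Å long (0.06). The point at 98% of that stretch is not the path's end: its energy stands 54.8 kcal/mol above the minimum at the product end of the path. The step has a reaction energy in electronic energy between the minima at the two ends of the path at B3LYP-D3(BJ)/def2-SVP in the gas phase that comes to -15.2 kcal/mol.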